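`C[S@:4]([CH2:8][CH:1]=[CH2:5])=[N:3]S(=O)(=O)c1ccc(F)cc1`

In the reactant, sulfur S4 carries a methyl group and the methylene carbon C8 of an allyl chain, and it is double-bonded to N3. N3 bears a sulfonyl group, whose benzene ring has a fluorine para to the sulfur of that group. The allyl chain runs from C8 through C1 to the terminal methylene carbon C5, and its double bond joins C1 and C5. The step is drawn as `C[S@:4]([CH2:8][CH:1]=[CH2:5])=[N:3]S(=O)(=O)c1ccc(F)cc1>>C[S:4][N:3](S(=O)(=O)c1ccc(F)cc1)[CH2:5][CH:1]=[CH2:8]`.

Reading the two sides against each other, C5-N3 forms and C8-S4 breaks. C5-C1 drops to a single bond, and C1-C8 rises to a double bond. Sulfur and nitrogen stay joined, by a single bond in the product, and the methyl group stays on sulfur. The allyl chain has therefore changed its point of attachment from one heteroatom to the other, and its two ends have exchanged roles.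

The step drawn here, read from left to right, is a [2,3] rearrangement of an allyl sulfilimine to an N-allyl sulfenamide.

The saddle point and the minima on both sides were optimised at B3LYP-D3(BJ)/def2-SVP. Three other levels enter as single points on those structures. How far does the barrier differ from level to level, and what are its values? What becomes of the reaction energy? The discussion stays with this one saddle point and passes no verdict among the levels.

The level is B3LYP-D3(BJ)/def2-SVP in the gas phase, the energies are given in electronic energy and a barrier is counted from the reactant at its lowest located minimum, unless something else is named.

Two of the other levels share a functional and differ in basis set, and they come first. With B3LYP-D3(BJ)/def2-SVP as the reference, M06-2X/6-31G(d)//B3LYP-D3(BJ)/def2-SVP gives a barrier, counted from the reactant at its lowest located minimum, that is 6.8 kcal/mol higher, in electronic energy in the gas phase. For the second of that pair, with B3LYP-D3(BJ)/def2-SVP as the reference, M06-2X/def2-TZVP//B3LYP-D3(BJ)/def2-SVP gives a barrier, counted from the reactant at its lowest located minimum, that is 9.5 kcal/mol higher, in electronic energy in the gas phase. The remaining level pairs another functional with the basis set of the reference, and with B3LYP-D3(BJ)/def2-SVP as the reference, PBE0-D3(BJ)/def2-SVP//B3LYP-D3(BJ)/def2-SVP gives a barrier, counted from the reactant at its lowest located minimum, that is 3.2 kcal/mol higher, in electronic energy in the gas phase.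

Now the barriers themselves, with the levels in the same order. On the geometries optimised at B3LYP-D3(BJ)/def2-SVP, the saddle point's and those of the minima on both sides, the barrier in electronic energy above the reactant at its lowest located minimum in the gas phase comes to 14.7 kcal/mol at B3LYP-D3(BJ)/def2-SVP, 21.5 kcal/mol at M06-2X/6-31G(d), 24.2 kcal/mol at M06-2X/def2-TZVP and 17.9 kcal/mol at PBE0-D3(BJ)/def2-SVP.

The two ends of the step remain to be compared, level by level and in the same order. The calculation gives a reaction energy of -24.8 kcal/mol at B3LYP-D3(BJ)/def2-SVP in the gas phase, in electronic energy, between the reactant and the product, each at its lowest located minimum. Next comes a reaction energy of -24.4 kcal/mol at M06-2X/6-31G(d)//B3LYP-D3(BJ)/def2-SVP in the gas phase, in electronic energy, between the reactant and the product, each at its lowest located minimum. The third entry is a reaction energy of -17.4 kcal/mol at M06-2X/def2-TZVP//B3LYP-D3(BJ)/def2-SVP in the gas phase, in electronic energy, between the reactant and the product, each at its lowest located minimum. The last of the four is a reaction energy of -25.1 kcal/mol at PBE0-D3(BJ)/def2-SVP//B3LYP-D3(BJ)/def2-SVP in the gas phase, in electronic energy, between the reactant and the product, each at its lowest located minimum.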